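Bonds to make and break, then, in `COC(=O)[C@]1(OC(C)=O)C[C@@H:2]2[CH:4]=[CH:3][C@H:5]1[C:1](=O)[O:7]2>>O=[C:1]=[O:7].COC(=O)[C@]1(OC(C)=O)C[CH:2]=[CH:4][CH:3]=[CH:5]1`: C5-C1 breaks, C2-O7 breaks, and no new bond forms between atoms that were apart. The rest of the work is a change of bond type. C3-C4 drops to a single bond, C5-C3 and C4-C2 each rise to a double bond, and O7-C1 rises to a double bond in the departing molecule. The step drawn here, read from left to right, is a retro-Diels-Alder loss of carbon dioxide from the bicyclic adduct of a 2-pyrone and an alkene.

Let us read the left-hand structure on the board. C2 and C5 are the bridgeheads, and the lactone bridge of C1 and O7 spans them. The carbon ring through C2, C4, C3 and C5 has six atoms, and it keeps all six in the product. The acetoxy group and the methyl ester group stand on the ring carbon joined to C5, and the drawing leaves both untouched.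

The saddle point and the minima on both sides were optimised at B3LYP-D3(BJ)/def2-SVP, and every other level we use here is a single point on those geometries. How high is the saddle point? How far does that height differ from one level to another? And where do the two sides lie relative to each other at each level?

For the energies, barriers are counted from the reactant at its lowest located minimum; unless something else is named they are given in electronic energy, in the gas phase, at B3LYP-D3(BJ)/def2-SVP. We begin with the geometry's own level, which gives a barrier of 30.9 kcal/mol in electronic energy above the reactant at its lowest located minimum at B3LYP-D3(BJ)/def2-SVP in the gas phase. Same functional, another basis set: the saddle point comes out with a barrier of 30.2 kcal/mol in electronic energy above the reactant at its lowest located minimum at B3LYP-D3(BJ)/6-31G(d)//B3LYP-D3(BJ)/def2-SVP in the gas phase. Now we change the functional and keep that basis set, and we have a barrier of 40.0 kcal/mol in electronic energy above the reactant at its lowest located minimum at M06-2X/6-31G(d)//B3LYP-D3(BJ)/def2-SVP in the gas phase. With this functional on a new basis set, and on those geometries, the step carries a barrier of 37.9 kcal/mol in electronic energy above the reactant at its lowest located minimum at M06-2X/def2-TZVP//B3LYP-D3(BJ)/def2-SVP in the gas phase. Two further functionals remain on that basis set. One of them gives a barrier of 33.8 kcal/mol in electronic energy above the reactant at its lowest located minimum at PBE0-D3(BJ)/def2-TZVP//B3LYP-D3(BJ)/def2-SVP in the gas phase. The other gives a barrier of 37.3 kcal/mol in electronic energy above the reactant at its lowest located minimum at ωB97M-V/def2-TZVP//B3LYP-D3(BJ)/def2-SVP in the gas phase.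

Now the two sides of the step, through the same levels in the same order. We start from a reaction energy of -2.0 kcal/mol in electronic energy between the separate, relaxed molecules of the two sides at B3LYP-D3(BJ)/def2-SVP in the gas phase. The next entry on the board is a reaction energy of -0.8 kcal/mol in electronic energy between the separate, relaxed molecules of the two sides at B3LYP-D3(BJ)/6-31G(d)//B3LYP-D3(BJ)/def2-SVP in the gas phase. Then we write a reaction energy of 4.3 kcal/mol in electronic energy between the separate, relaxed molecules of the two sides at M06-2X/6-31G(d)//B3LYP-D3(BJ)/def2-SVP in the gas phase. Beside it goes a reaction energy of -2.9 kcal/mol in electronic energy between the separate, relaxed molecules of the two sides at M06-2X/def2-TZVP//B3LYP-D3(BJ)/def2-SVP in the gas phase. The row closes with a reaction energy of -0.6 kcal/mol in electronic energy between the separate, relaxed molecules of the two sides at PBE0-D3(BJ)/def2-TZVP//B3LYP-D3(BJ)/def2-SVP in the gas phase and a reaction energy of -1.3 kcal/mol in electronic energy between the separate, relaxed molecules of the two sides at ωB97M-V/def2-TZVP//B3LYP-D3(BJ)/def2-SVP in the gas phase.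

Back to the saddle point, and to each level set against the geometry's own. For the other basis set on the same functional, in electronic energy in the gas phase, the change from B3LYP-D3(BJ)/def2-SVP to B3LYP-D3(BJ)/6-31G(d)//B3LYP-D3(BJ)/def2-SVP moves the barrier, counted from the reactant at its lowest located minimum, by 0.7 kcal/mol, which counts as about the same. Taking the next functional on that basis set, in electronic energy in the gas phase, the change from B3LYP-D3(BJ)/def2-SVP to M06-2X/6-31G(d)//B3LYP-D3(BJ)/def2-SVP raises the barrier, counted from the reactant at its lowest located minimum, by 9.1 kcal/mol. For that functional on the new basis set, in electronic energy in the gas phase, the change from B3LYP-D3(BJ)/def2-SVP to M06-2X/def2-TZVP//B3LYP-D3(BJ)/def2-SVP raises the barrier, counted from the reactant at its lowest located minimum, by 7.0 kcal/mol. With the next functional on the new basis set, in electronic energy in the gas phase, the change from B3LYP-D3(BJ)/def2-SVP to PBE0-D3(BJ)/def2-TZVP//B3LYP-D3(BJ)/def2-SVP raises the barrier, counted from the reactant at its lowest located minimum, by 2.9 kcal/mol. And for the remaining one, in electronic energy in the gas phase, the change from B3LYP-D3(BJ)/def2-SVP to ωB97M-V/def2-TZVP//B3LYP-D3(BJ)/def2-SVP raises the barrier, counted from the reactant at its lowest located minimum, by 6.4 kcal/mol.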